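`[N-:2]=[N+:6]=[O:5].COC[CH:1]=[C:4](C)C>>COC[C@@H:1]1[O:5][N:6]=[N:2][C:4]1(C)C`

`[N-:2]=[N+:6]=[O:5].C[C:4](C)=[CH:1][N+](=O)[O-]>>C[C:4]1(C)[N:2]=[N:6][O:5][C@@H:1]1[N+](=O)[O-]`

The two reactions shown share their class: either one, taken from left to right as drawn, is a 1,3-dipolar cycloaddition of nitrous oxide to an alkene.

In both the methoxymethyl member and the nitro member, the left-hand side holds two molecules: nitrous oxide, a chain of N2, N6 and O5 with N6 in the middle, and an alkene with its double bond between C1 and C4, where C4 carries two methyl groups and C1 carries one hydrogen and the varied group. The right-hand side of each holds one molecule, a five-membered ring running through C1, O5, N6, N2 and C4 and closing at C1. Two bonds are new on that side: O5-C1 forms and N2-C4 forms. C1-C4 drops to a single bond, and O5-N6 drops to a single bond. The formal charges on N2 and N6 are gone on the right-hand side. Every pair of atoms bonded on the left-hand side is still bonded on the right-hand side. The one group that is changed is the group on C1: the methoxymethyl member has a methoxymethyl group there, joined through its methylene carbon, and the nitro member has a nitro group, joined through its nitrogen. On both sides of each reaction that group stands directly on C1, an atom whose bonds change; in the ring, C1 is the carbon bonded to O5.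

Structures are not part of the comparison: reactants and products are those of B3LYP-D3(BJ)/def2-SVP, and so are the harmonic frequencies; for both members the reaction energy is taken between the separate, relaxed molecules of the two sides, right-hand side less left-hand side; neither the level nor the medium changes: each number is a reaction energy at B3LYP-D3(BJ)/def2-SVP in the gas phase; lower means more negative or less positive, and a lower member is named only where the two differ by more than 1.0 kcal/mol; free energy is meant at 298.15 K, with each molecule as an ideal gas at 1 atm; where two molecules become one, the free motion of two is traded for vibration in one, and the entropy so lost puts the reaction energy in free energy above the electronic one.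

The reaction energies in electronic energy are -10.6 kcal/mol (the methoxymethyl member) and -7.1 kcal/mol (the nitro member): a difference of 3.5 kcal/mol, and the methoxymethyl member lies lower.

For the reaction energy in free energy the calculation returns 4.8 kcal/mol for the methoxymethyl member and 7.8 kcal/mol for the nitro member: a difference of 3.0 kcal/mol, and the methoxymethyl member lies lower.

On paper, the nitro member's reaction forwards and the methoxymethyl member's backwards add up to an exchange, whose energy is the nitro member's reaction energy less the methoxymethyl member's.

The shifts from electronic energy to free energy are +15.4 kcal/mol (the methoxymethyl member) and +14.9 kcal/mol (the nitro member); the difference reads +3.5 kcal/mol in electronic energy and +3.0 kcal/mol in free energy and so changes by 0.5 kcal/mol.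

From 211 reactions of this class 242 pairs were formed and counted: signs aside, the median is 14.5 kcal/mol for a reaction energy's shift and 0.4 kcal/mol for a difference's change, and 0.9 kcal/mol bounds the change in eight pairs out of ten; a lower member can be named in electronic energy in 177 pairs: in free energy the same member is lower in 162, the other in none, and the call is too close in 15; the pairs counted for the class include this pair.

If a further pair from the class is to be judged, take the difference in free energy to be its value in electronic energy: within 0.9 kcal/mol of that value eight times out of ten; the ranking is kept in 162 of 177 ranked pairs; for a single reaction energy the median shift is 14.5 kcal/mol: at least twice a difference's 0.4 kcal/mol; agreement between the two settings is counted; the accuracy of the harmonic treatment is a separate matter.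

This pair's own difference changes by 0.5 kcal/mol between the two settings, within the rule's 0.9 kcal/mol; the methoxymethyl member stays the lower member, in electronic energy and in free energy.

How often such an estimate holds was counted on some computed cases of the class; for further cases it may hold less often.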